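`C[Si](C)(C)C[C@H:3](C)[C:1](=O)[CH:4]=[N+:9]=[N-:7]>>C[Si](C)(C)C[C@H:3](C)[CH:4]=[C:1]=O.[N:9]#[N:7]`

`C[C@@H:3](C1OCCO1)[C:1](=O)[CH:4]=[N+:9]=[N-:7]>>C[C@@H:3](C1OCCO1)[CH:4]=[C:1]=O.[N:9]#[N:7]`

Read from left to right, both reactions drawn here are of one class: each is a Wolff rearrangement.

One group on C3 is the whole difference between the two structures: the (trimethylsilyl)methyl member carries a (trimethylsilyl)methyl group there, the 1,3-dioxolan-2-yl member a 1,3-dioxolan-2-yl group. The (trimethylsilyl)methyl group is a methylene unit that links C3 to a silicon atom bearing three methyl groups. The 1,3-dioxolan-2-yl group is a saturated five-membered ring of three carbons and two oxygens, attached through the ring carbon between the oxygens. The rest of the two molecules is the same. Each is a diazo ketone: C1 is the carbonyl carbon, bonded to C3 on one side and C4 on the other, and C4 bears one hydrogen and the diazo unit, with N9 on C4 and N7 at the end of the chain. C3 also carries a methyl group and a hydrogen. In both reactions C4-N9 breaks, C3-C1 breaks and C3-C4 forms, while C1-C4 rises to a double bond and N9-N7 to a triple bond. The changed group stands directly on C3, an atom that loses one bond and gains another. The products are a ketene, in which C1 is doubly bonded to both C4 and its oxygen, and dinitrogen, made of N9 and N7.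

No lower barrier is named where the two lie within 1.0 kcal/mol; electronic energy and the gas phase apply to every barrier here; one set of geometries, from B3LYP-D3(BJ)/def2-SVP, serves both levels; the two barriers have the same kind of zero: the reactant at its lowest located minimum.

The (trimethylsilyl)methyl member comes to a barrier of 42.5 kcal/mol at M06-2X/def2-TZVP, the 1,3-dioxolan-2-yl member to one of 36.0 kcal/mol; the gap is 6.5 kcal/mol, and the lower barrier is the 1,3-dioxolan-2-yl member's.

The barriers at ωB97M-V/def2-TZVP are 38.9 kcal/mol for the (trimethylsilyl)methyl member and 31.6 kcal/mol for the 1,3-dioxolan-2-yl member; the gap is 7.3 kcal/mol, and the lower barrier is the 1,3-dioxolan-2-yl member's.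

Set against M06-2X/def2-TZVP, ωB97M-V/def2-TZVP moves the (trimethylsilyl)methyl member's barrier by -3.6 kcal/mol and the 1,3-dioxolan-2-yl member's by -4.4 kcal/mol; with its sign, as the 1,3-dioxolan-2-yl member's barrier less the (trimethylsilyl)methyl member's, the gap reads -6.5 kcal/mol and then -7.3 kcal/mol: a move of 0.8 kcal/mol.

Across 135 counted pairs of 108 reactions in this class, barriers move by 4.1 kcal/mol in the median, gaps by 0.3 kcal/mol, each taken without its sign; in eight of ten pairs the gap moves by 0.5 kcal/mol at most; of the 82 pairs whose gap is called at M06-2X/def2-TZVP, the order at ωB97M-V/def2-TZVP is the same in 81, the reverse in none and too close to call in 1; this pair is among those counted.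

As for a further pair of this class, the gap at M06-2X/def2-TZVP stands for the gap at ωB97M-V/def2-TZVP, give or take 0.5 kcal/mol in eight cases of ten; a barrier by itself moves by 4.1 kcal/mol in the median, at least twice as far as a gap (0.3 kcal/mol); these numbers leave aside how near either level comes to the truth.

Worked on this pair: a move of 0.8 kcal/mol, beyond the allowance of 0.5 kcal/mol; the pair's order holds: the 1,3-dioxolan-2-yl member has the lower barrier at M06-2X/def2-TZVP and at ωB97M-V/def2-TZVP.

How often such an estimate holds was counted on some computed cases of the class; for further cases it may hold less often.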